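`O=c1o[cH:9][cH:2][cH:1][cH:4]1.C[C:5]([N+](=O)[O-])=[CH2:6]`

Two bonds have to be made here, C4-C5 and C9-C6, and you can read both off the reaction as drawn: `O=c1o[cH:9][cH:2][cH:1][cH:4]1.C[C:5]([N+](=O)[O-])=[CH2:6]>>C[C@@:5]1([N+](=O)[O-])[C@H:4]2C(=O)O[C@H:9]([CH:2]=[CH:1]2)[CH2:6]1`. What has to break? Go through the atoms and you find that no two atoms bonded on the left come apart on the right.

The step drawn here, read from left to right, is a Diels-Alder reaction of a 2-pyrone with an alkene.

Now, what are the two molecules? On the left stands `O=c1[cH:4][cH:1][cH:2][cH:9]o1`, the pyrone: a six-membered ring of five carbons and one oxygen, with a carbonyl group on one of the ring carbons. Walk round the ring from the ring oxygen and you meet C9, C2, C1, C4 and then the carbonyl carbon. Which of these atoms react? The two ends of that run of four, C9 and C4. C9 carries one hydrogen and is bonded to the ring oxygen. C4 carries one hydrogen too and is bonded to the carbonyl carbon.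

The partner is `[CH2:6]=[C:5](C)[N+](=O)[O-]`, an alkene whose double bond is C5-C6. C5 carries a methyl group and a nitro group. C6 is a methylene end, with two hydrogens and no other group. Who joins whom? C4 bonds to C5, the carbon with the two groups, and C9 bonds to C6, the methylene end.

What becomes of the double bonds? C5-C6 drops to a single bond. Draw the pyrone with alternating bonds, and you see C4-C1 drop to a single bond and C2-C9 drop to a single bond as well. C1-C2 rises to a double bond, the one carbon-carbon double bond left in the product.

What do you have at the end? The product is `C[C@:5]1([N+](=O)[O-])[CH2:6][C@H:9]2[CH:2]=[CH:1][C@@H:4]1C(=O)O2`, a bicycle with a new six-membered ring of carbon atoms. That ring runs through C4, C5, C6, C9, C2 and C1. The ester group stays whole: its carbonyl carbon and its oxygen now form a bridge of two atoms between C4 and C9. C5 still carries its methyl group and its nitro group, now with C4 and C6 as its two ring neighbours, and C4 and C9 each keep their one hydrogen.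

Energies are electronic, at B3LYP-D3(BJ)/def2-SVP in the gas phase, counted from the complex of the two partners; how far a bond has come means the share made of its change in Wiberg bond order between the path's two ends.

The step has a barrier of 21.4 kcal/mol and a reaction energy of -17.2 kcal/mol.

The saddle point in numbers: C4-C5 2.46 Å (bond order 0.25) and C9-C6 1.99 Å (bond order 0.50).

The 181 steps of its class, computed alike, have a median of 40% for how far the two forming bonds have come at the saddle point, and eight of ten lie between 37% and 43%; here it is 38% on the mean: this step lies at the lower edge of that span, within a point of its end.

These steps split at their median reaction energy, -14.4 kcal/mol: the more downhill half has its saddle points at a median of 40%, the other half at 41%: within a point of each other: in this class the two halves do not part; this step is of the more downhill half.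

Its class beside two others computed alike, in the order of their median reaction energies; each gives that median and the median of how far the bonds have come at the saddle points: a Curtius rearrangement, 223 steps: -47.6 kcal/mol, 34%; this step's class, 181 steps: -14.4 kcal/mol, 40%; a ring opening of an aziridine to an azomethine ylide, 51 steps: -1.2 kcal/mol, 58%.

On a next step of this step's class allow for 3 points to either side of the class's median: eight of ten or more of its steps lie within that. B3LYP-D3(BJ)/def2-SVP puts this step's reaction energy too high: on the same geometries ωB97M-V/def2-TZVP gives -24.8 kcal/mol. At ωB97M-V/def2-TZVP the median reaction energy for this step's class would be about -21 kcal/mol in place of -14.4 kcal/mol. At ωB97M-V/def2-TZVP the median reaction energy for the Curtius rearrangement would be about -56 kcal/mol in place of -47.6 kcal/mol. At ωB97M-V/def2-TZVP the median reaction energy for the ring opening of an aziridine to an azomethine ylide would be about +7 kcal/mol in place of -1.2 kcal/mol, so over half of the steps counted for it are uphill, not downhill.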